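`C[C:5]#[N+:3][C-:4](c1ccccc1)[CH:10]=[C:1](C)[CH3:8]`

The bonds to make and break are H8-C5 and H8-C8, in this reaction: `C[C:5]#[N+:3][C-:4](c1ccccc1)[CH:10]=[C:1](C)[CH3:8]>>C/[CH:5]=[N:3]/[C:4](c1ccccc1)=[CH:10]\[C:1](C)=[CH2:8]`. The step drawn here, read from left to right, is a [1,6] shift of hydrogen from a methyl group, cis to the dipole on the far carbon of the vinyl group, to the nitrile carbon of a C-vinyl nitrile ylide, giving a 2-azatriene. In the ylide, the nitrile carbon C5 carries a methyl group and a triple bond to N3, and N3 bears the formal positive charge. The formal negative charge stands on C4, which carries a phenyl group and the vinyl carbon C10. C10 has one hydrogen of its own and a double bond to C1. C1 carries two methyl groups, and one of them, C8, holds the hydrogen H8 that moves. H8-C8 breaks and H8-C5 forms, which takes that hydrogen from one end of the chain to the other. C8-C1 rises to a double bond, C1-C10 drops to a single bond, and C10-C4 rises to a double bond. The product has lost both formal charges: C5 now bears the former H8 and its methyl group and has a double bond to N3, and C8 is a methylene end. Counted from the reactant at its lowest located minimum: electronic energies, gas phase, geometries from B3LYP-D3(BJ)/def2-SVP throughout. +3.2 kcal/mol: by so much this step's barrier moves from B3LYP-D3(BJ)/def2-SVP, 11.0 kcal/mol, to ωB97M-V/def2-TZVP, 14.2 kcal/mol. The class's own record, 166 steps computed alike: a median move of +2.8 kcal/mol, eight of ten from +2.0 kcal/mol to +3.6 kcal/mol: this step lies inside that span. Take the barrier at B3LYP-D3(BJ)/def2-SVP of a next step computed alike and add the median of its class; the barrier at ωB97M-V/def2-TZVP should lie within 0.8 kcal/mol of that: of the steps counted, eight of ten or more bear that out. If nothing is added, this step's barrier at B3LYP-D3(BJ)/def2-SVP is 3.2 kcal/mol off the one at ωB97M-V/def2-TZVP; the sum with the median, 13.8 kcal/mol, is 0.4 kcal/mol off, within the allowance. This step is one of the 166 steps counted.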